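What could a forecaster see here, and what could it not? The drawn structures, the bonds that change, the level of theory and the medium lay open; every number of the calculation stayed hidden.

The reaction as drawn is `O=C1CC[N+:8](=[CH2:9])[N-:4]1.O=[N+]([O-])[CH:6]=[CH2:3]>>O=C1CC[N:8]2[CH2:9][C@@H:6]([N+](=O)[O-])[CH2:3][N:4]12`. The step drawn here, read from left to right, is a 1,3-dipolar cycloaddition of an azomethine imine to an alkene. Partner A is `[CH2:9]=[N+:8]1CCC(=O)[N-:4]1`, which bears N4, N8 and C9, and partner B is `[CH2:3]=[CH:6][N+](=O)[O-]`, which bears C3 and C6.

What can be read off the drawing? Partner A holds a five-membered ring with a carbonyl group. In that ring N8 bears the formal positive charge and N4 the formal negative charge. N4 is also joined to the carbonyl carbon, and N8 carries C9 as a methylene end through a double bond. Partner B is a two-carbon alkene: C6 bears the nitro group, and C3 is the methylene end. Two bonds form, C9-C6 and N4-C3. In the product C9-N8 drops to a single bond, and C6-C3 drops to a single bond as well. A drawing fixes which bonds change. It leaves open how long they are at the top of the path, how far each has come, and what the climb costs.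

The forecaster reasoned that N4 would be the nucleophilic end of partner A and that the nitro group would leave C3 electron-poor. It expected N4-C3 to carry the main charge-transfer interaction, and it expected this bond to be the shorter of the two at the transition state. It expected the bond to the nitro-bearing carbon to stay long. The forecaster concluded that a strongly exothermic step building two sigma bonds from a reactive dipole should pass an early transition state. The forecaster reasoned that the nitro group would strongly lower the empty orbital of partner B. It thought partner A would be a reactive charge-separated dipole with no stabilising substituent on C9. It expected a low barrier above the complex of the two partners.

Is there one saddle point between the two ends, or an intermediate on the way? The path runs in one stage, through a structure with a single imaginary frequency of 396i cm-1.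

What does a finished bond look like here? The optimised structure has C9-C6 at 1.54 Å at the product end of the path and N4-C3 at 1.43 Å. How long is the carbon-carbon contact at the saddle point? The calculation places C9-C6 at 2.47 Å at the transition state. The forecast of 2.50 Å for C9-C6 came out 0.03 Å too long, which counts as a hit. And the nitrogen-carbon contact? The same structure has N4-C3 at 1.89 Å. The forecast of 2.20 Å for N4-C3 came out 0.31 Å too long.

Lengths need a second measure of bonding beside them. In what comes now, by bond order is meant the Wiberg bond order in the IAO basis, by charge the IAO charge, at B3LYP-D3(BJ)/def2-SVP. In that measure the saddle point shows C9-C6 with a bond order of 0.23 at the transition state and N4-C3 with a bond order of 0.51. What remains of the two drawn double bonds? The same structure keeps C9-N8 with a bond order of 1.50 and C6-C3 with a bond order of 1.37. How far along the way does that put the new bonds? C9-C6 has covered 22% of the way to its product bond order, and N4-C3 has covered 50% of the way to its product bond order. On average the two forming bonds stand at 36% of their change in bond order. The blind forecast that the transition state would be early holds: this is an early transition state.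

Which bond carries the motion across the saddle point? N4-C3 makes up 72% of the stretching of the two forming bonds in the imaginary mode, and C9-C6 makes up 28% of the stretching of the two forming bonds in the imaginary mode. The structure as a whole has a synchronicity of 0.61 at the transition state.

What do the frontier orbitals of the separate partners offer? The gap from the HOMO of partner B to the LUMO of partner A at B3LYP-D3(BJ)/def2-SVP, 6.5 eV, is larger than the gap from the HOMO of partner A to the LUMO of partner B at B3LYP-D3(BJ)/def2-SVP, 3.5 eV. Does charge cross between the partners on the way up? Partner A has given up 0.24 e of charge at the transition state, and partner B has taken up 0.24 e of charge at the transition state. Atom by atom, the calculation sets N4 with a charge of -0.35 e at the reactant end of the path beside N4 with a charge of -0.23 e at the transition state. Partner B has C6 with a charge of -0.12 e at the reactant end of the path and C6 with a charge of -0.21 e at the transition state.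

Now to the energies. The setting, unless another is named: electronic energy, ωB97M-V/def2-TZVP//B3LYP-D3(BJ)/def2-SVP, the gas phase, with a barrier measured from the complex of the two partners. What lies at the end of the path? The calculation gives a -36.0 kcal/mol reaction energy between the minima at the two ends of the path, in electronic energy at ωB97M-V/def2-TZVP//B3LYP-D3(BJ)/def2-SVP in the gas phase. What does it cost to bring each partner into its shape at the transition state? The electronic distortion energy of partner B at B3LYP-D3(BJ)/def2-SVP in the gas phase, 13.4 kcal/mol, is larger than that of partner A, 6.8 kcal/mol. What do the distorted partners win back from each other? Against that cost stands an electronic interaction energy of -24.3 kcal/mol between the two distorted partners at the transition state at B3LYP-D3(BJ)/def2-SVP in the gas phase. How high, then, is the climb from the complex of the two partners? The calculation arrives at a barrier that comes to 10.3 kcal/mol above the complex of the two partners, in electronic energy at ωB97M-V/def2-TZVP//B3LYP-D3(BJ)/def2-SVP in the gas phase. The blind forecast of 9.0 kcal/mol for the barrier in electronic energy above the complex of the two partners at ωB97M-V/def2-TZVP//B3LYP-D3(BJ)/def2-SVP in the gas phase came out 1.3 kcal/mol too low, which counts as a hit.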